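Put yourself where the forecaster stood. It could see the structures and the bonds that change, and it knew what was being asked; it could see no number of the calculation. You start with the same drawing: `c1n(c2c(c1C)[c:5]([Cl:8])ncn2)[C@@H]1[C@@H]([C@@H]([C@@H](C)O1)O)O.C[NH:6]C>>[C@@H]1([C@@H](O)[C@H](O[C@@H]1C)n1cc(c2c1ncn[c:5]2[NH+:6](C)C)C)O.[Cl-:8]`. What can you read off it? C5 carries Cl8 and sits in a six-membered ring that holds two nitrogens. That ring is fused to a five-membered ring with a methyl group, and the nitrogen of the five-membered ring bears a further five-membered ring with one oxygen and two hydroxyl groups. N6 of the dimethylamine carries one hydrogen. On the right of the arrow, C5-N6 is a new bond, C5-Cl8 is lost, and chloride stands beside a positively charged nitrogen.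

The step is an attack by a neutral amine on a chlorine-bearing heteroaryl carbon.

What did the forecaster make of it? It reasoned that the ring nitrogens could take up negative charge. It thought the fused five-membered ring would donate electrons against that. The forecaster argued that two neutral partners would have to develop separated charges with nothing around them to stabilize those charges. The forecaster thought the amine hydrogen would turn towards the departing chloride and hold the ion pair together. It expected this to lower the barrier, but it reasoned that the separated charges would remain costly. And the bonds? The forecaster reasoned that the transition state should lie late because the product would be an uphill ion pair. It expected C5-N6 to be largely formed but stretched beyond a normal single bond. It expected C5-Cl8 to be clearly stretched, since chloride departure and the contact with the amine hydrogen would make the charge separation affordable.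

Now you can open the calculation. A neural network potential named OrbMol v2 produced structures and energies. Gas-phase electronic energy is meant, counted from the complex of the two partners, unless said otherwise.

How high is the climb? This step carries a barrier of 23.0 kcal/mol. The blind forecast of 31.0 kcal/mol for the barrier lies 8.0 kcal/mol over the calculated value. For the step as a whole, the calculation reports a reaction energy that comes to 16.8 kcal/mol from one end of the path to the other, the products lying together as an ion pair. The barrier rests on one initial conformer.

On to the bonds. Bond orders (Wiberg) and charges come from GFN2-xTB.

What of the new bond? The optimised structures have a C5-N6 separation of 1.49 Å at the product end of the path. Next comes a C5-N6 bond order of 0.81 at the saddle, alongside C5-N6 measuring 1.55 Å at the saddle point. The forecast of 1.70 Å for C5-N6 is 0.15 Å longer than the calculated value.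

Turn now to the bond that is lost. Here you meet C5-Cl8 measuring 1.73 Å at the path's reactant end. Then come a C5-Cl8 bond order of 0.48 at the saddle and C5-Cl8 measuring 2.17 Å at the transition state. The forecast of 2.25 Å for C5-Cl8 is 0.08 Å longer than the calculated value. The potential imitates ωB97M-V/def2-TZVPD. The energy of the saddle point was lowered by three tenths of a kcal/mol, to agree with DFT on steps of this kind.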